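You want the bonds made and broken in this step, each named by its atom labels, and you read them from the drawing: `CC(=O)OC[C@:5]1([N+:2](=[O:7])[O-:1])CCCC[CH2:3]1>>CC(=O)OC[C:5]1=[CH:3]CCCC1.[N:2](=[O:7])[OH:1]`. As drawn, from left to right, this step is a five-centre loss of nitrous acid from a nitroalkane.

Which bonds are new on the product side? H3-O1 forms. C3-C5 rises to a double bond. Which bonds are gone? H3-C3 breaks. C5-N2 breaks. H3 passes from C3 to O1, and the nitro group leaves the ring carbon C5.

What is the reactant? It is one molecule, a cyclohexane ring with six carbon atoms. What sits at C5? It has two ring bonds, the nitro group through N2, and a methylene carbon whose oxygen belongs to an acetate ester, which makes an acetoxymethyl group. And at C3? This is a ring methylene, with H3 and one further hydrogen. How is the nitro group drawn? N2 has a formal positive charge, a double bond to O7 and a single bond to O1, and O1 has a formal negative charge.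

What stands on the right? You find two neutral molecules. One is a cyclohexene with the acetoxymethyl group on C5 and one hydrogen on C3. The other is nitrous acid, with N2 between O7 and the hydroxyl oxygen O1.

By reaction energy is meant the difference between the separate, relaxed molecules of the two sides; the comparison is of electronic energies in the gas phase; one set of geometries, optimised at B3LYP-D3(BJ)/def2-SVP, serves both levels. For this step the calculation gives a reaction energy of 20.0 kcal/mol at B3LYP/def2-SVP and of 26.8 kcal/mol at B3LYP-D3(BJ)/def2-SVP: a shift of +6.8 kcal/mol. Within the class, over 66 counted steps, the same change of level shifts the reaction energy by +4.7 kcal/mol in the median, by +3.8 kcal/mol to +6.8 kcal/mol in eight of ten; among those counted, this step lies at the upper end of that span. As to a further step of the class, the estimate of the reaction energy at B3LYP-D3(BJ)/def2-SVP is the value at B3LYP/def2-SVP plus 4.7 kcal/mol, give or take 2.1 kcal/mol, that span's farthest reach from its median; such a margin covers the move from one level to the other and says nothing of the error left at the second. Applied to this step, the rule turns 20.0 kcal/mol into 24.7 kcal/mol (plus 4.7 kcal/mol); the calculation at B3LYP-D3(BJ)/def2-SVP has 26.8 kcal/mol; 2.1 kcal/mol apart, inside the margin.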